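Start with the groups on the reacting atoms, and keep the drawing in front of you: `C[c:7]1[cH:3][cH:5]c(=O)o[cH:4]1.C[C:2]#[C:8]Br>>C[C:7]1=[CH:3][C@@H:5]2C(=O)O[C@H:4]1[C:2](C)=[C:8]2Br`. The step drawn here, read from left to right, is a Diels-Alder reaction of a 2-pyrone with an alkyne. What do you see on the left? The ring molecule is a six-membered lactone with a methyl group on C7, and its partner is an alkyne whose triple bond is C8-C2. What sits at the ends of that triple bond? C8 carries the bromine and C2 carries a methyl group. Now look at the ring. C5 carries a hydrogen and stands next to the carbonyl carbon, while C4 carries a hydrogen and stands next to the ring oxygen. C7, with its methyl group, is the ring neighbour of C4. Which bonds are new on the right? C5-C8 forms and C4-C2 forms. Which end of the alkyne meets which end of the ring? C5, beside the carbonyl carbon, is joined to the carbon bearing bromine, and C4, beside the ring oxygen, is joined to the carbon bearing the methyl group. And what is gone? The ring's double bonds C5-C3 and C7-C4 each drop to a single bond, C3-C7 rises to a double bond, and C8-C2 is a double bond on the right, where the left has a triple bond. The product is one molecule, a bicyclic lactone with C4 and C5 as its bridgehead carbons. The class is one in which two molecules become one; a reaction energy here is the product side's energy less the reactant side's, taken between the separate, relaxed molecules of the two sides; the level is B3LYP-D3(BJ)/def2-SVP in the gas phase, for geometries and harmonic frequencies too; 298.15 K, every species an ideal gas at 1 atm. This step's reaction energy is -43.3 kcal/mol in electronic energy and -26.4 kcal/mol in free energy: a correction of +16.9 kcal/mol. Two molecules end as one, so free motion has turned into vibration: the entropy term alone comes to +14.2 kcal/mol; the rest of the correction, +2.7 kcal/mol, is zero-point energy and thermal enthalpy. Over all 22,021 computed steps in which two molecules become one, whatever their class, none larger than 28 non-hydrogen atoms, the median correction is +18.1 kcal/mol, four in five from +16.1 kcal/mol to +19.7 kcal/mol; a step of an unknown class can go by this: add 18.1 kcal/mol to its electronic reaction energy, give or take 2.0 kcal/mol. The margin is too narrow for some kinds of joining, though, whose correction is only about 15 kcal/mol. In this one class 389 steps are counted: median correction +18.1 kcal/mol, four fifths of them between +16.6 kcal/mol and +18.9 kcal/mol; the step told here stands inside that range. With the class known, add 18.1 kcal/mol to a further step's electronic reaction energy to get the one in free energy, with a margin of 1.5 kcal/mol, as far as that range reaches from the median; such a margin covers the correction alone and says nothing of how accurate either reaction energy is. Here the rule by the count of molecules yields -25.2 kcal/mol and the calculation -26.4 kcal/mol: a gap of 1.2 kcal/mol, inside that rule's margin of 2.0 kcal/mol. Worked with the class's median, -43.3 kcal/mol plus 18.1 kcal/mol comes to -25.2 kcal/mol, 1.2 kcal/mol from the computed -26.4 kcal/mol, inside the class's margin of 1.5 kcal/mol; on this step neither rule is the closer.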